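Let us begin with the bonds you have to make, and keep the whole reaction on the board while we do: `C/[N+:1]([CH2-:8])=[CH:3]/C#N.CC(C)(C)[C:4]#[CH:9]>>CC(C)(C)[C:4]1=[CH:9][C@H:3](C#N)[N:1](C)[CH2:8]1`. Two bonds form here, C3-C9 and C8-C4, and each of them joins one molecule to the other. As drawn, from left to right, this step is a 1,3-dipolar cycloaddition of an azomethine ylide to an alkyne.

Take the two molecules in turn. On the left stands the ylide, `C/[N+:1]([CH2-:8])=[CH:3]/C#N`. What does it carry? Its nitrogen is N1, with a formal positive charge, and N1 holds three carbons: a methyl group, the methylene end C8 with its formal negative charge, and C3, drawn with a double bond to N1. C3 has one hydrogen and a cyano group. So the two carbons of the ylide that react are quite differently dressed: C8 has two hydrogens, and C3 has a hydrogen and the cyano group.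

Now the other molecule, the alkyne `CC(C)(C)[C:4]#[CH:9]`. Its triple bond runs between C4 and C9. C9 is the terminal carbon and has one hydrogen. C4 holds a tert-butyl group, a carbon with three methyl groups on it.

Which atom meets which? C3, with its cyano group, bonds to C9, the carbon with the hydrogen. C8, the methylene end, bonds to C4, the carbon with the tert-butyl group.

Does any bond break? As drawn, none does. C9-C4 drops from a triple to a double bond, and it remains in the product as the one carbon-carbon double bond; N1-C3 drops from a double to a single bond. The formal charges of the ylide are gone as well.

What do you get? The product is `C[N:1]1[CH2:8][C:4](C(C)(C)C)=[CH:9][C@@H:3]1C#N`, a five-membered ring with one nitrogen in it. Walk round it: N1, C3, C9, C4, C8 and back to N1. The methyl group stays on N1. C3 is now a stereocentre, with its hydrogen and its cyano group. C9 has its hydrogen, C4 has its tert-butyl group, and C8 has its two hydrogens.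

Counted from the complex of the two partners, the energies are electronic, at B3LYP-D3(BJ)/def2-SVP in the gas phase; how far a bond has come is measured by the share made of its change in Wiberg bond order from end to end of the path. The step has a barrier of 8.4 kcal/mol and a reaction energy of -66.5 kcal/mol. The saddle point has C3-C9 at 2.47 Å (bond order 0.21) and C8-C4 at 2.40 Å (bond order 0.25). 23%: so far, on the mean, the two forming bonds have come at the saddle point; over 123 steps of the class, computed alike, the median is 21%, and the middle eight tenths run from 15% to 23%: this step lies at the upper edge of that span, within a point of its end. These steps split at their median reaction energy, -67.2 kcal/mol: the more downhill half has its saddle points at a median of 19%, the other half at 22%: in this class the bonds have come less far at the saddle points of the more downhill steps; this step is of the less downhill half. Its class beside two others computed alike, in the order of their median reaction energies; each gives that median and the median of how far the bonds have come at the saddle points: this step's own class, 123 steps: -67.2 kcal/mol, 21%; 90 steps of the kind a Wolff rearrangement: -23.2 kcal/mol, 40%; 58 steps of the kind a 1,5-electrocyclisation of a vinyldiazo compound to a 3H-pyrazole: -2.4 kcal/mol, 41%. On a next step of this step's class allow for 6 points to either side of the class's median: eight of ten or more of its steps lie within that; less far the more downhill that next step is. At the more reliable ωB97M-V/def2-TZVP the median reaction energy for the Wolff rearrangement would be about -33 kcal/mol in place of -23.2 kcal/mol. At ωB97M-V/def2-TZVP the median reaction energy for the 1,5-electrocyclisation of a vinyldiazo compound to a 3H-pyrazole would be about -9 kcal/mol in place of -2.4 kcal/mol.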